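How high is the barrier of this step, and what does its transition state look like: `FC(F)(F)[C:2]([O:8][C@@H:4](c1ccncc1)[CH:9]=[CH2:3])=[NH:5]>>FC(F)(F)[C:2](=[O:8])[NH:5][CH2:3]/[CH:9]=[CH:4]\c1ccncc1`?

On seeing the structures, the forecaster reasoned that C2, O8, C4, C9, C3 and N5 would form one cyclic array of six atoms.

As drawn, from left to right, this step is a [3,3]-sigmatropic rearrangement of an allylic imidate to an amide (the Overman type).

Let us read the drawing slowly, since the drawing is all that a forecaster has in hand. C2 carries the trifluoromethyl group, and C4 carries the pyridine ring. O8-C4 breaks and N5-C3 forms in the same step. C9-C3 drops to a single bond and C4-C9 rises to a double bond. At the other side of the array, C2-O8 rises to a double bond and N5-C2 drops to a single bond.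

Next the forecaster argued that the trifluoromethyl group would pull electron density out of the imidate, which would make O8 a better leaving group and would leave N5 somewhat less nucleophilic. It reasoned that the pyridine ring could spread out positive charge developing on C4 as O8-C4 stretched. The forecaster pictured N5-C3 at the transition state as a bit longer than O8-C4. The forecaster concluded that the transition state would be central, near the middle of the path. On the barrier, the forecaster judged that an electron-poor imidate with an aryl group on C4 should react more easily than an unactivated one. It expected the place of the pyridine ring in the chair to push the barrier back up.

So much for the forecast. From here on we take the calculation item by item, in the order a careful student would ask. What sits at the top of the path? The saddle point carries a single imaginary frequency of 351i cm-1.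

How long are the two changing bonds there? Take the bond being made. It finishes with an N5-C3 distance of 1.45 Å at the product end of the path. The optimised saddle point has an N5-C3 distance of 2.29 Å at the transition state; the forecast of 2.18 Å for N5-C3 came out 0.11 Å too short, which counts as a hit.

Now take the bond being broken. It starts with an O8-C4 distance of 1.45 Å at the reactant end of the path. The saddle point shows an O8-C4 distance of 2.02 Å at the transition state. The forecast of 2.02 Å for O8-C4 came out exactly right, which counts as a hit.

How far has each bond come? For this question, the charges are IAO charges and the bond orders are of Wiberg's kind, in the IAO basis, at B3LYP-D3(BJ)/def2-SVP. The bond being made has a bond order of 0.26 for N5-C3 at the transition state, and the bond being broken has a bond order of 0.34 for O8-C4. Around the rest of the ring, the saddle point has a bond order of 1.38 for C2-O8 and a bond order of 1.35 for C4-C9. Beside them stand a bond order of 1.57 for N5-C2 and a bond order of 1.57 for C9-C3. N5-C3 stands at 26% of its change in bond order, and O8-C4 stands at 62% of its change in bond order. The two forming and breaking bonds have made 44% of their change in bond order on average. The blind forecast that the transition state would be central holds: the transition state is central.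

What about the sequence of events? Along the path N5-C3 lags behind O8-C4, and along the path the bonds change in one stage. The saddle point has a synchronicity of 0.59 at the transition state. In the motion across the saddle point, of the stretching of the two forming and breaking bonds in the imaginary mode, N5-C3 makes up 52%, and of the stretching of the two forming and breaking bonds in the imaginary mode, O8-C4 makes up 48%.

It also helps to look at the atoms themselves. For the oxygen, the calculation has a charge of -0.32 e on O8 at the reactant end of the path, and the saddle point has a charge of -0.45 e on O8 at the transition state. For the nitrogen, the calculation has a charge of -0.48 e on N5 at the reactant end of the path, and the saddle point has a charge of -0.45 e on N5 at the transition state.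

That brings us to your first question, and here the level is PBE0-D3(BJ)/def2-TZVP//B3LYP-D3(BJ)/def2-SVP in the gas phase, the energies are given in electronic energy and a barrier is counted from the reactant at its lowest located minimum, unless something else is named. This step's numbers are for its chair transition state. Across the step the calculation has a reaction energy that comes to -19.2 kcal/mol between the reactant and the product, each at its lowest located minimum, in electronic energy at PBE0-D3(BJ)/def2-TZVP//B3LYP-D3(BJ)/def2-SVP in the gas phase. The climb to the saddle point comes out as a 34.2 kcal/mol barrier above the reactant at its lowest located minimum, in electronic energy at PBE0-D3(BJ)/def2-TZVP//B3LYP-D3(BJ)/def2-SVP in the gas phase. The blind forecast of 28.0 kcal/mol for the barrier in electronic energy above the reactant at its lowest located minimum at PBE0-D3(BJ)/def2-TZVP//B3LYP-D3(BJ)/def2-SVP in the gas phase came out 6.2 kcal/mol too low.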